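Look at the two molecules before anything else. One partner is `[H]/N=[C:4](/C)[NH2:1]`: its carbon C4 carries a methyl group, an imine nitrogen with one hydrogen, and the amino group N1. The other partner is `N/[N:6]=[CH:7]\N`: here the carbon C7 carries one hydrogen and an amino group and is doubly bonded to N6, which in turn carries an amino group of its own. The product is `[H]/N=[C:4](/C)[C@@H:7](N)[N:6](N)[NH2:1]`. What has to happen? C4-C7 forms and N1-N6 forms, while C4-N1 breaks, and the double bond C7-N6 drops to a single bond. The amino group N1 therefore moves from carbon to nitrogen, and C4 ends up bonded to C7 in its place. The four reacting atoms C4, N1, N6 and C7 make up a ring of four atoms at the transition state.

What would you expect from the drawings alone? A forecaster who saw only the structures reasoned that a four-centre exchange should be costly. The forecaster argued that the imine nitrogen on C4 would lend this carbon some nucleophilic character toward C7 (a mistaken premise, since that nitrogen makes C4 electrophilic), and concluded that the carbon-carbon bond should close ahead of the nitrogen-nitrogen bond. It reasoned that the amino group would be pushed off C4 only afterwards, so that the path should run in two stages through a single transition state. The forecaster thought that a nitrogen bearing two nitrogen neighbours would be an unattractive place to arrive at, so the transition state was expected to be late. The loss of conjugation in the first partner and the weakness of the new nitrogen-nitrogen bond were expected to add to the cost.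

Now walk along the path with me. Two conventions are needed: the level is B3LYP-D3(BJ)/def2-SVP in the gas phase and the energies are given in electronic energy, unless something else is named; a barrier is counted from the complex of the two partners; and by bond order is meant the Wiberg bond order in the IAO basis, by charge the IAO charge. Where do the four atoms stand near the start of the stretch? In the calculation, 4% into the stretch of the path in which the bonds change, the electronic energy at B3LYP-D3(BJ)/def2-SVP in the gas phase stands at 35.5 kcal/mol above the complex of the two partners; C4-C7 is 2.19 Å long (bond order 0.13), N1-N6 is 2.49 Å long (0.00), C4-N1 is 1.42 Å long (1.09). Keep your eye on the two nitrogen atoms and on the bond that ties N1 to its carbon, and move on. Which bond gets to its midpoint at which place? The computed path says that C4-C7 reaches half of its change at 25% of the stretch of the path in which the bonds change, and that N1-N6 reaches half of its change at 55% of that stretch. On the sequence of the two new bonds: the blind forecast that C4-C7 would change before N1-N6 along the path holds: along the path C4-C7 changes before N1-N6. And the bond that has to go? For that one, C4-N1 reaches half of its change at 66% of the stretch of the path in which the bonds change.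

Where is the top of the hill? The calculation finds that the transition state lies at 59% of that stretch. The blind forecast that the transition state would be late holds: judged by how far the bond changes have come, the transition state is late. How high is it? The climb comes out as a barrier of 79.0 kcal/mol in electronic energy above the complex of the two partners at B3LYP-D3(BJ)/def2-SVP in the gas phase. A single-point energy on the same geometry yields a barrier of 82.0 kcal/mol in electronic energy above the complex of the two partners at ωB97M-V/def2-TZVP//B3LYP-D3(BJ)/def2-SVP in the gas phase. As for the height, the blind forecast of 45.0 kcal/mol for the barrier in electronic energy above the complex of the two partners at B3LYP-D3(BJ)/def2-SVP in the gas phase lies 34.0 kcal/mol under the calculated value.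

Past the summit, look once more at all three bonds, and at C4-N1 in particular. There, 74% into the stretch of the path in which the bonds change, the electronic energy at B3LYP-D3(BJ)/def2-SVP in the gas phase stands at 72.5 kcal/mol above the complex of the two partners; C4-C7 is 1.59 Å long (bond order 0.88), N1-N6 is 1.66 Å long (0.81), C4-N1 is 1.80 Å long (0.44). That leaves the question of how the bond changes are spread over the path, and here the blind forecast that the path would run in two stages does not hold: along the path the bonds change in one stage.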